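`[H]/N=[C:3](\C)[NH:7]C[CH:1]=[CH2:8]`

The ring of atoms in which the bonds change has four members at the saddle point, C1, C8, C3 and N7, in the step `[H]/N=[C:3](\C)[NH:7]C[CH:1]=[CH2:8]>>[H]/N=[C:3](\C)[CH2:8][C@@H:1]1C[NH:7]1`. In this step, as in every member of its class, a carbon-carbon bond forms, a carbon-nitrogen bond forms, a carbon-nitrogen bond breaks and a carbon-carbon double bond becomes a single bond; the members are steps that start from one molecule, all from two public data sets and recomputed here. The sorting looks at the changing bonds and at which of them share an atom, at nothing beyond in the molecule; the members hold up to 10 non-hydrogen atoms.

What is the reactant? It is one open-chain molecule. C3 carries a methyl group, a double bond to an imine nitrogen with one hydrogen, and a single bond to N7. N7 bears one hydrogen and a methylene group, and that methylene group is joined to C1. C1 bears one hydrogen and a double bond to C8, the terminal methylene end of the vinyl group.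

Which bonds change? N7-C3 breaks. C3-C8 forms. N7-C1 forms. C1-C8 drops to a single bond.

What is new in the product? A three-membered ring now joins C1, N7 and the methylene carbon. N7 is a ring atom with one hydrogen. C1 bears one hydrogen and C8 outside the ring, and it is a stereocentre as drawn. C8 is a methylene group that links C1 to C3. C3 bears C8 in the place of N7.

B3LYP-D3(BJ)/def2-SVP, gas phase, for energies, geometries and harmonic frequencies alike; in this class one molecule passes through the saddle point, and both barriers count from the minimum at the reactant end of the path. Vibrations keep half a quantum each even at absolute zero: the zero-point energy; its change on the way to the saddle point goes into the barrier. In electronic energy the barrier is 81.5 kcal/mol, with zero-point energy 79.4 kcal/mol: this step's correction comes to -2.1 kcal/mol. In the 180 steps counted for this class the median correction is -2.0 kcal/mol, four in five from -3.8 kcal/mol to -1.2 kcal/mol; this step's correction lies inside that range. To estimate a further step of this class, take 2.0 kcal/mol off its electronic barrier and expect to be within 1.8 kcal/mol, as for at least four in five counted steps. Here: 81.5 kcal/mol less 2.0 kcal/mol leaves 79.5 kcal/mol, against 79.4 kcal/mol computed: 0.1 kcal/mol apart, inside the margin.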